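How high is the barrier of this step, and how much does that number depend on the level of theory?

Let us start with the groups around the reacting atoms, in the step as drawn: `Fc1cc(F)c[n:8]c1.C[C@:7]1(C(F)(F)F)[O:4][O:6]1>>Fc1cc(F)c[n+:8]([O-:4])c1.C[C:7](C(F)(F)F)=[O:6]`. On the left, N8 is the ring nitrogen of a six-membered ring. Both ring carbons bonded to N8 carry hydrogen, and the next carbon along on each side carries a fluorine. The other molecule is a three-membered ring of C7, O4 and O6, and C7 bears a methyl group and a trifluoromethyl group. On the right, N8 is bonded to O4, with a positive formal charge on N8 and a negative one on O4, and C7 is bonded to O6 alone among the oxygens.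

Now read off what must change. N8-O4 forms, O4-O6 breaks, O4-C7 breaks, and O6-C7 rises to a double bond. The step drawn here, read from left to right, is an oxidation of a pyridine at nitrogen to its N-oxide by a dioxirane.

The saddle point and the minima on both sides were optimised at B3LYP-D3(BJ)/def2-SVP, and every other level is a single point on those geometries. That leaves three open questions. What barrier does each level give? What reaction energy does each level give? And how far does each barrier lie from the one at the geometry's own level?

Unless something else is named, an energy here is an electronic energy at B3LYP-D3(BJ)/def2-SVP in the gas phase and a barrier is counted from the separated molecules. For this step, the geometry's own level gives a 5.7 kcal/mol barrier in electronic energy above the separated molecules at B3LYP-D3(BJ)/def2-SVP in the gas phase. The first single point swaps the basis set alone and yields a 5.8 kcal/mol barrier in electronic energy above the separated molecules at B3LYP-D3(BJ)/6-31G(d)//B3LYP-D3(BJ)/def2-SVP in the gas phase. The second brings a 19.9 kcal/mol barrier in electronic energy above the separated molecules at M06-2X/def2-TZVP//B3LYP-D3(BJ)/def2-SVP in the gas phase. The third brings a 12.2 kcal/mol barrier in electronic energy above the separated molecules at ωB97X-D/6-311+G(d,p)//B3LYP-D3(BJ)/def2-SVP in the gas phase.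

Turn now to the two ends of the step, reactants and products. The geometry's own level gives a reaction energy of -32.0 kcal/mol in electronic energy between the separate, relaxed molecules of the two sides at B3LYP-D3(BJ)/def2-SVP in the gas phase. The first single point yields a reaction energy of -27.9 kcal/mol in electronic energy between the separate, relaxed molecules of the two sides at B3LYP-D3(BJ)/6-31G(d)//B3LYP-D3(BJ)/def2-SVP in the gas phase. The second brings a reaction energy of -25.7 kcal/mol in electronic energy between the separate, relaxed molecules of the two sides at M06-2X/def2-TZVP//B3LYP-D3(BJ)/def2-SVP in the gas phase. The third brings a reaction energy of -31.0 kcal/mol in electronic energy between the separate, relaxed molecules of the two sides at ωB97X-D/6-311+G(d,p)//B3LYP-D3(BJ)/def2-SVP in the gas phase.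

That brings us back to your question about the barrier, taking the levels in the same order. With B3LYP-D3(BJ)/def2-SVP as the reference, B3LYP-D3(BJ)/6-31G(d)//B3LYP-D3(BJ)/def2-SVP moves the barrier, counted from the separated molecules, by no more than 0.1 kcal/mol, in electronic energy in the gas phase: the two values count as about the same. For the second single point, with B3LYP-D3(BJ)/def2-SVP as the reference, M06-2X/def2-TZVP//B3LYP-D3(BJ)/def2-SVP gives a barrier, counted from the separated molecules, that is 14.2 kcal/mol higher, in electronic energy in the gas phase. For the third, with B3LYP-D3(BJ)/def2-SVP as the reference, ωB97X-D/6-311+G(d,p)//B3LYP-D3(BJ)/def2-SVP gives a barrier, counted from the separated molecules, that is 6.5 kcal/mol higher, in electronic energy in the gas phase. Outside that comparison, ωB97M-V/def2-TZVP, which benchmarks usually find more accurate, gives this step a barrier of 16.8 kcal/mol and a reaction energy of -25.8 kcal/mol on the same geometries.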